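`N#C[S@:5]([S:3][CH3:7])=[O:1]>>[CH2:7]=[S:3].N#C[S:5][OH:1]`

`CC(C)(C)[S@:5]([S:3][CH3:7])=[O:1]>>[CH2:7]=[S:3].CC(C)(C)[S:5][OH:1]`

The two reactions drawn here belong to one class: read from left to right, each is a syn elimination of a thiosulfinate over five centres, giving a thiocarbonyl compound and a sulfenic acid.

What stays the same in the cyano member and the tert-butyl member: each reactant is a thiosulfinate in which S5 carries O1 by a double bond and S3 by a single bond, and S3 carries the methyl carbon C7, with H7 as the hydrogen that transfers. In both, H7-O1 forms, H7-C7 breaks and S3-S5 breaks. C7-S3 rises to a double bond, and S5-O1 drops to a single bond. The one change is the group on S5: a cyano group, bound through its carbon, in the cyano member, and a tert-butyl group, bound through its quaternary carbon, in the tert-butyl member. That group sits directly on a reacting atom, the S5 that loses its bond to S3. Products: the cyano member and the tert-butyl member give the same thiocarbonyl compound, with C7 as its methylene end, and each its own sulfenic acid, in which S5 keeps its group and O1 carries the former H7.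

Gaps of 1.0 kcal/mol or less are left uncalled; either member's barrier starts from the reactant at its lowest located minimum; the barriers are told in electronic energy, all of them at B3LYP-D3(BJ)/def2-SVP; the geometries come from the gas phase for both media.

For the cyano member the barrier in the gas phase is 15.8 kcal/mol, for the tert-butyl member it is 18.1 kcal/mol; the gap is 2.3 kcal/mol, and the lower barrier is the cyano member's.

In a conductor-like polarizable continuum model of toluene, the cyano member has a barrier of 16.3 kcal/mol and the tert-butyl member one of 18.8 kcal/mol: the cyano member has the lower one, by 2.5 kcal/mol.

The barriers move by +0.5 kcal/mol for the cyano member and by +0.7 kcal/mol for the tert-butyl member between the gas phase and the conductor-like model of toluene: the gap (the tert-butyl member's barrier less the cyano member's) goes from +2.3 kcal/mol to +2.5 kcal/mol and so moves by 0.2 kcal/mol.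

Among 64 counted pairs that 51 reactions of the class form, by size, the median move is 0.5 kcal/mol for a barrier and 0.2 kcal/mol for a gap, and eight gaps of ten move by 0.4 kcal/mol or less; counted over the 32 pairs whose gap is called in the gas phase: the same order in the conductor-like model of toluene in 28, the other order in none, too close to call in 4; this pair is among those counted.

When a further pair of the class is taken up, the gap in the gas phase carries over to the conductor-like model of toluene as it is, within 0.4 kcal/mol in eight cases of ten; a single barrier is another matter: its median move, 0.5 kcal/mol, is at least twice the gap's, 0.2 kcal/mol; the 0.4 kcal/mol comes from the spread of the gaps' moves and holds nothing of the error of the continuum model.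

This pair's own move of the gap, 0.2 kcal/mol, lies within the 0.4 kcal/mol of eight in ten; the pair's order holds: the cyano member has the lower barrier in the gas phase and in the conductor-like model of toluene.

How often such an estimate holds was counted on some computed cases of the class; for further cases it may hold less often.

A basis as small as def2-SVP describes oxidised sulfur poorly. With the geometries unchanged, a better level, ωB97M-V/def2-TZVP, gives gas-phase barriers of 28.7 kcal/mol for the cyano member and 28.2 kcal/mol for the tert-butyl member. By those values the two barriers are too close to rank. In toluene, by the same solvent shifts as above, they become 29.2 kcal/mol for the cyano member and 28.9 kcal/mol for the tert-butyl member, so there the two barriers are too close to rank.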